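The reaction as drawn is `C=C[CH2:2][CH2:8][N+:7](C)(C)[O-:5]>>C=C[CH:2]=[CH2:8].C[N:7](C)[OH:5]`. The step drawn here, read from left to right, is a Cope elimination. H2-O5 has to be made, while H2-C2 and C8-N7 have to be broken. The reactant is an amine oxide: N7 carries two methyl groups, O5 and C8, with a formal positive charge on N7 and a formal negative charge on O5. C8 is a methylene carbon joined to N7 and C2. C2, also a methylene carbon, holds H2 and one further hydrogen, and it bears a vinyl group. H2 passes from C2 to O5, and C8-N7 breaks. C2-C8 rises to a double bond, which gives butadiene as one product. The other product is dimethylhydroxylamine, in which N7 and O5 carry no formal charge and the former H2 sits on O5.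

Barriers are heights above the reactant at its lowest located minimum; the level is B3LYP-D3(BJ)/def2-SVP throughout, and the kind of energy is electronic; a solvent model enters by single points alone, on the geometries optimised in the gas phase. In the gas phase this step's barrier is 16.0 kcal/mol; in a conductor-like polarizable continuum model of acetonitrile it is 20.1 kcal/mol: the change of medium shifts the barrier by +4.1 kcal/mol. Among the steps counted for the class, 73 in all, the barrier shifts by a median of +4.5 kcal/mol, in eight of ten steps by +2.5 kcal/mol to +5.5 kcal/mol; this step is one of the counted; it lies within that span. For a further step that belongs to this class, add 4.5 kcal/mol to the value in the gas phase, and the result estimates that step's barrier in the conductor-like model of acetonitrile, in most cases within 2.0 kcal/mol (so far does the span reach from its median); the margin tells how well the one medium's barrier can stand in for the other's, nothing on the continuum model's accuracy. This step's barrier by the rule is 16.0 kcal/mol plus 4.5 kcal/mol, which is 20.5 kcal/mol; the calculation in the conductor-like model of acetonitrile gives 20.1 kcal/mol; the two lie 0.4 kcal/mol apart, inside the margin; without the 4.5 kcal/mol of the rule the gap is 4.1 kcal/mol.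

How often such an estimate holds was counted on some computed cases of the class; for further cases it may hold less often.

With the geometries unchanged, a better level, ωB97M-V/def2-TZVP, gives this step a gas-phase barrier of 24.1 kcal/mol.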